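`Br[C:8]([CH:1]=[CH2:4])=[CH2:9].C/[N:5]=[CH:2]/c1ccoc1`

Let us begin with what hangs on the atoms that react. The four-carbon chain runs C4, C1, C8, C9, with methylene ends at C4 and C9, and the bromine sits on C8, right next to the C9 end. In the imine, a methyl group sits on N5 and a furyl ring sits on C2.

We write the step on the board: `Br[C:8]([CH:1]=[CH2:4])=[CH2:9].C/[N:5]=[CH:2]/c1ccoc1>>C[N:5]1[CH2:4][CH:1]=[C:8](Br)[CH2:9][C@H:2]1c1ccoc1`. The step drawn here, read from left to right, is a hetero-Diels-Alder reaction of a diene with a heterodienophile.

Reading the drawing, we see two bonds form, C9-C2 and C4-N5. C8-C1 rises to a double bond, while C9-C8, C1-C4 and C2-N5 each drop to a single bond. The product carries a six-membered ring. We are looking at the endo transition state, in which the reacting atoms form a ring of six.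

How high should this climb be? The forecaster reasoned that neither partner was strongly activated. It expected the furyl ring to lower the empty orbital of the imine somewhat, but it judged the orbital match modest with no withdrawing group present. The bromine was thought to be a weak perturbation. The forecaster argued that the imine nitrogen was a poor acceptor, so it expected a barrier noticeably higher than for an all-carbon cycloaddition. The forecaster reasoned that trading pi bonds for two new sigma bonds was strongly downhill. It expected a weaker carbon-nitrogen pi bond and the lost furyl conjugation to hold the energy release back, so the step should be clearly exothermic without being extreme; the first reason is mistaken, since that pi bond is broken in the step and a weaker one would increase the release.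

Now we fix our convention. The level is ωB97M-V/def2-TZVP//B3LYP-D3(BJ)/def2-SVP in the gas phase, the energies are given in electronic energy and a barrier is counted from the separated molecules, unless something else is named.

For this saddle point, the calculation gives a 22.2 kcal/mol barrier in electronic energy above the separated molecules at ωB97M-V/def2-TZVP//B3LYP-D3(BJ)/def2-SVP in the gas phase. The blind forecast of 27.0 kcal/mol for the barrier in electronic energy above the separated molecules at ωB97M-V/def2-TZVP//B3LYP-D3(BJ)/def2-SVP in the gas phase turned out 4.8 kcal/mol too high.

Where does the count start, though? The two partners also form a complex at the reactant end of the path, and that minimum is a starting point of its own. The same saddle point also carries a 23.5 kcal/mol barrier in electronic energy above the complex of the two partners at ωB97M-V/def2-TZVP//B3LYP-D3(BJ)/def2-SVP in the gas phase.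

How far apart do the two zeros lie on the geometry's own level? Counted from the complex of the two partners the barrier in electronic energy at B3LYP-D3(BJ)/def2-SVP in the gas phase is 2.8 kcal/mol higher than counted from the separated molecules. The depth of the complex is no sharp number here: in a double-zeta basis close partners borrow each other's basis functions, and that lowers both the complex and the transition state by a few kcal/mol against the separated molecules.

Now we keep the geometries and change only the method. The barrier in electronic energy above the separated molecules in the gas phase, always with the saddle point and the minima on both sides as optimised at B3LYP-D3(BJ)/def2-SVP, comes to 15.1 kcal/mol at B3LYP-D3(BJ)/def2-SVP, 21.4 kcal/mol at M06-2X/def2-TZVP, 16.5 kcal/mol at PBE0-D3(BJ)/def2-TZVP, 18.2 kcal/mol at ωB97X-D/def2-SVP and 22.2 kcal/mol at ωB97M-V/def2-TZVP.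

Let us take the shifts one by one. Set against B3LYP-D3(BJ)/def2-SVP, PBE0-D3(BJ)/def2-TZVP//B3LYP-D3(BJ)/def2-SVP raises the barrier, counted from the separated molecules, by 1.4 kcal/mol; both barriers are in electronic energy in the gas phase. Then set against B3LYP-D3(BJ)/def2-SVP, ωB97X-D/def2-SVP//B3LYP-D3(BJ)/def2-SVP raises the barrier, counted from the separated molecules, by 3.1 kcal/mol; both barriers are in electronic energy in the gas phase. One more goes on the board: set against B3LYP-D3(BJ)/def2-SVP, M06-2X/def2-TZVP//B3LYP-D3(BJ)/def2-SVP raises the barrier, counted from the separated molecules, by 6.3 kcal/mol; both barriers are in electronic energy in the gas phase.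

Where does the step lead?

The path ends with a -27.9 kcal/mol reaction energy in electronic energy between the minima at the two ends of the path at B3LYP-D3(BJ)/def2-SVP in the gas phase.

We also write down a -30.2 kcal/mol reaction energy in electronic energy between the minima at the two ends of the path at ωB97M-V/def2-TZVP//B3LYP-D3(BJ)/def2-SVP in the gas phase.

The board then takes a -33.5 kcal/mol reaction energy in electronic energy between the separate, relaxed molecules of the two sides at ωB97M-V/def2-TZVP//B3LYP-D3(BJ)/def2-SVP in the gas phase.

The blind forecast of -30.0 kcal/mol for the reaction energy in electronic energy between the separate, relaxed molecules of the two sides at ωB97M-V/def2-TZVP//B3LYP-D3(BJ)/def2-SVP in the gas phase turned out 3.5 kcal/mol too high.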